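Take the groups around the reacting atoms first, and read them off this drawing: `COC(OC)[C:8]1=[CH:3][S:7][C@H:6]1C>>COC(OC)/[C:8]([CH:3]=[S:7])=[CH:6]\C`. As drawn, from left to right, this step is a four-electron ring opening of a 2H-thiete. What do you find in the ring of the reactant? It has four members, C8, C3, S7 and C6 in turn, with a double bond between C8 and C3. What sits on those atoms? C8 carries a dimethoxymethyl group, a carbon with two methoxy groups and one hydrogen. C3 carries a hydrogen, and S7 has only its two ring bonds. C6 carries a methyl group and a hydrogen, and you will see that it is a stereocentre in the reactant and a doubly bonded carbon in the product. Which bond breaks? S7-C6 breaks, and the ring opens to a chain. What happens to the remaining bonds of the ring? S7-C3 rises to a double bond, and the product has a thioaldehyde end at C3. C8-C6 rises to a double bond. C3-C8 drops to a single bond. Barriers are told in electronic energy, at B3LYP-D3(BJ)/def2-SVP; every barrier is taken from the reactant at its lowest located minimum; the geometries are those optimised in the gas phase, and a solvent model enters by single-point energies on them. This step's barrier stands at 20.8 kcal/mol in the gas phase and at 20.5 kcal/mol in a conductor-like polarizable continuum model of toluene; that makes a shift of -0.3 kcal/mol. In the class as counted, 106 steps, the median of the shifts is -0.6 kcal/mol, and -1.1 kcal/mol to -0.1 kcal/mol is the span of eight in ten; this step is one of the counted; it lies within that span. If a further step of this class is in question, take 0.6 kcal/mol off its barrier in the gas phase to estimate the one in the conductor-like model of toluene, plus or minus 0.5 kcal/mol, the span's greatest distance from the median; the margin is on the shift alone, not on how true the continuum model is; with 0.5 kcal/mol of margin on 0.6 kcal/mol, eight cases of ten share the sign of the shift, while its size runs from -1.1 kcal/mol to -0.1 kcal/mol: which way is settled, how far is not. For the step at hand, 20.8 kcal/mol less 0.6 kcal/mol gives 20.2 kcal/mol; the barrier computed in the conductor-like model of toluene is 20.5 kcal/mol, and that leaves 0.3 kcal/mol, inside the margin; the barrier in the gas phase, left as it is, lies just as far from the value computed in the conductor-like model of toluene, 0.3 kcal/mol.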